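I start with the drawing: `C/[C:6]([CH3:1])=[C:2](\C)[C:3](c1ccc(C#N)cc1)=[O:8]>>C[C:6](=[CH2:1])/[C:2](C)=[C:3](/c1ccc(C#N)cc1)[OH:8]`. C1 is a methyl carbon on C6, and H1 sits on it. C6 also bears a second methyl group. C2 bears a methyl group too. C3 is the carbonyl carbon, joined to C2, to O8 and to an aryl ring with a cyano group on it. So C1 and O8 are the two ends of the chain C1, C6, C2, C3, O8.

Which bonds change? H1-C1 breaks. H1-O8 forms. C1-C6 rises to a double bond. C6-C2 drops to a single bond. C2-C3 rises to a double bond. C3-O8 drops to a single bond.

The step drawn here, read from left to right, is a [1,5] sigmatropic shift of hydrogen from a methyl group, cis to the carbonyl group, to the oxygen of an enone or enal, giving a dienol.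

What would one expect from these structures? The forecaster reasoned that the hydrogen would have to bridge two atoms far apart and that the chain would have to bend tightly. It thought the methyl groups on C6 and C2 would push the aryl ketone out of conjugation and make the climb a little easier. It thought the cyano group would make the oxygen a weaker proton acceptor and oppose that. For the end point, the forecaster judged that a ketone going to an enol would be uphill. It reasoned, mistakenly, that the carbon-oxygen double bond would be worth more than a carbon-carbon double bond plus the oxygen-hydrogen bond; a ketone has the advantage only when the carbon-hydrogen bond that it loses is counted too. It expected the extended conjugation of the dienol to pay back part of that. It also expected relief at the tetrasubstituted alkene and the cyano-aryl group to help. The forecaster concluded that the step would still cost energy on balance.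

Now I commit to numbers. Here the level is ωB97M-V/def2-TZVP//B3LYP-D3(BJ)/def2-SVP in the gas phase, energies are told in electronic energy and a barrier is measured from the reactant at its lowest located minimum, save where something else is named. The calculation gives a 31.5 kcal/mol barrier at ωB97M-V/def2-TZVP//B3LYP-D3(BJ)/def2-SVP in the gas phase, in electronic energy, above the reactant at its lowest located minimum. The blind forecast of 36.0 kcal/mol for the barrier in electronic energy above the reactant at its lowest located minimum at ωB97M-V/def2-TZVP//B3LYP-D3(BJ)/def2-SVP in the gas phase proved 4.5 kcal/mol too high.

From where do I count? The minimum at the reactant end of the path is a starting point of its own. Counted from there, the climb comes to a 31.5 kcal/mol barrier at ωB97M-V/def2-TZVP//B3LYP-D3(BJ)/def2-SVP in the gas phase, in electronic energy, above the minimum at the reactant end of the path.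

Next I keep the geometries and change the method. With the saddle point and the minima on both sides kept as optimised at B3LYP-D3(BJ)/def2-SVP, the barrier in electronic energy above the reactant at its lowest located minimum in the gas phase comes to 27.6 kcal/mol at B3LYP-D3(BJ)/def2-SVP, 33.3 kcal/mol at M06-2X/6-31G(d), 27.1 kcal/mol at PBE0-D3(BJ)/def2-TZVP, 30.1 kcal/mol at ωB97X-D/def2-SVP and 31.5 kcal/mol at ωB97M-V/def2-TZVP. I take the shifts one at a time. Going from B3LYP-D3(BJ)/def2-SVP to M06-2X/6-31G(d)//B3LYP-D3(BJ)/def2-SVP, in electronic energy in the gas phase, raises the barrier, counted from the reactant at its lowest located minimum, by 5.7 kcal/mol. Next, going from B3LYP-D3(BJ)/def2-SVP to ωB97X-D/def2-SVP//B3LYP-D3(BJ)/def2-SVP, in electronic energy in the gas phase, raises the barrier, counted from the reactant at its lowest located minimum, by 2.5 kcal/mol. Then going from B3LYP-D3(BJ)/def2-SVP to PBE0-D3(BJ)/def2-TZVP//B3LYP-D3(BJ)/def2-SVP, in electronic energy in the gas phase, moves the barrier, counted from the reactant at its lowest located minimum, by 0.5 kcal/mol: the two values count as about the same.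

The continuum models come last. At B3LYP-D3(BJ)/def2-SVP, in electronic energy, a conductor-like polarizable continuum model of acetonitrile in place of the gas phase moves the barrier, counted from the reactant at its lowest located minimum, by 0.8 kcal/mol: the two values count as about the same. Next, at B3LYP-D3(BJ)/def2-SVP, in electronic energy, the SMD (solvation model based on density) continuum model of acetonitrile in place of the gas phase moves the barrier, counted from the reactant at its lowest located minimum, by 0.7 kcal/mol: the two values count as about the same. I switch to the other solvent. At B3LYP-D3(BJ)/def2-SVP, in electronic energy, a conductor-like polarizable continuum model of toluene in place of the gas phase moves the barrier, counted from the reactant at its lowest located minimum, by 0.4 kcal/mol: the two values count as about the same. And at B3LYP-D3(BJ)/def2-SVP, in electronic energy, the SMD (solvation model based on density) continuum model of toluene in place of the gas phase moves the barrier, counted from the reactant at its lowest located minimum, by 0.5 kcal/mol: the two values count as about the same.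

Where does the step lead? The path ends at a 9.9 kcal/mol reaction energy at ωB97M-V/def2-TZVP//B3LYP-D3(BJ)/def2-SVP in the gas phase, in electronic energy, between the minima at the two ends of the path. The geometry's own method shows a 10.5 kcal/mol reaction energy at B3LYP-D3(BJ)/def2-SVP in the gas phase, in electronic energy, between the minima at the two ends of the path. I also note a 10.0 kcal/mol reaction energy at ωB97M-V/def2-TZVP//B3LYP-D3(BJ)/def2-SVP in the gas phase, in electronic energy, between the reactant and the product, each at its lowest located minimum. The blind forecast of 9.0 kcal/mol for the reaction energy in electronic energy between the reactant and the product, each at its lowest located minimum at ωB97M-V/def2-TZVP//B3LYP-D3(BJ)/def2-SVP in the gas phase proved 1.0 kcal/mol too low, which counts as a hit.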